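Student: What does the path of `[CH2:5]=[N+:1]=[N-:2].CC(C)(C)O/[CH:7]=[CH:6]/C>>CC(C)(C)O[C@@H:7]1[CH2:5][N:1]=[N:2][C@H:6]1C` look like, and how high does it climb?

Tutor: Start with the bonds that have to be made and broken. Two bonds have to be made: C5-C7 forms, and N2-C6 forms. Against these, C5-N1 drops to a single bond, and C7-C6 drops to a single bond.

Now read the reactants one at a time. In `[CH2:5]=[N+:1]=[N-:2]`, C5 is the methylene end, joined to N1, and N2 is the terminal nitrogen, bonded to N1 alone. The formal charges stand on N1, which is positive, and on N2, which is negative. In `CC(C)(C)O/[CH:7]=[CH:6]/C`, C7 carries the oxygen of the tert-butoxy group, C6 carries a methyl group, and the two carbons are joined by a double bond. With C5 bonded to C7 and N2 bonded to C6, a ring closes. The drawn product `CC(C)(C)O[C@@H:7]1[CH2:5][N:1]=[N:2][C@H:6]1C` holds a ring of five atoms: C5, N1, N2, C6 and C7. In that ring N1 and N2 are joined by a double bond, the tert-butoxy group stands on C7 and the methyl group on C6, and no formal charges remain.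

The step drawn here, read from left to right, is a 1,3-dipolar cycloaddition of a diazo compound to an alkene.

Two conventions come in here. What follows is electronic energy at B3LYP-D3(BJ)/def2-SVP in the gas phase, with each barrier counted from the complex of the two partners, wherever nothing else is named. By bond order is meant the Wiberg bond order in the IAO basis.

Take C5 and C7, and N2 and C6, the two pairs of atoms that have to join: 4% of the way along the stretch of the path in which the bonds change, the electronic energy at B3LYP-D3(BJ)/def2-SVP in the gas phase lies 13.9 kcal/mol above the complex of the two partners; C5-C7 measures 2.58 Å (bond order 0.07), N2-C6 measures 2.59 Å (0.06).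

Where does the transition state lie? The transition state is reached at 37% of the stretch of the path in which the bonds change. What do C5-C7 and N2-C6 look like there? 37% of the way along the stretch of the path in which the bonds change, the electronic energy at B3LYP-D3(BJ)/def2-SVP in the gas phase lies 23.3 kcal/mol above the complex of the two partners; C5-C7 measures 2.20 Å (bond order 0.37), N2-C6 measures 2.30 Å (0.30).

How high does the path climb? The climb to the transition state comes out as a barrier of 23.3 kcal/mol in electronic energy above the complex of the two partners at B3LYP-D3(BJ)/def2-SVP in the gas phase. Beside that figure stands a barrier of 24.5 kcal/mol in electronic energy above the complex of the two partners at ωB97M-V/def2-TZVP//B3LYP-D3(BJ)/def2-SVP in the gas phase.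

Is the transition state early or late? Early or late is judged here by the bond orders: on average the two forming bonds have come 34% of their way at the transition state (early under 40%, late over 60%), which makes it early; the place on the way, in per cent of the stretch, is a second measure. The path runs in one stage.

By what point of the stretch has each new bond made half of its change? C5-C7 has made half of its change by 45% of the stretch of the path in which the bonds change, and N2-C6 has made half of its change by 51% of that stretch.

Turn once more to C5-C7 and N2-C6: 76% of the way along the stretch of the path in which the bonds change, the electronic energy at B3LYP-D3(BJ)/def2-SVP in the gas phase lies 0.3 kcal/mol above the complex of the two partners; C5-C7 measures 1.73 Å (bond order 0.87), N2-C6 measures 1.95 Å (0.73). From the point at 76% of that stretch the energy has 24.8 kcal/mol yet to fall to the minimum at the product end of the path. The calculation gives a reaction energy of -24.5 kcal/mol in electronic energy between the minima at the two ends of the path at B3LYP-D3(BJ)/def2-SVP in the gas phase. This step's reaction energy is better taken from ωB97M-V/def2-TZVP, which on the same geometries gives -33.1 kcal/mol.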